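In `c1ccc([C:7]2=[CH:6][C@@H:9]3O[C@H:5]2[CH:1]=[CH:8]3)nc1>>[CH:8]#[CH:1].c1ccc(-[c:7]2[cH:5]o[cH:9][cH:6]2)nc1`, the bonds that have to break are C5-C1 and C9-C8, and no bond has to be made between atoms that are unconnected on the left. The step drawn here, read from left to right, is a retro-Diels-Alder loss of an alkyne from a 7-oxanorbornadiene to a furan. The left side is one bicyclic molecule, and the right side is two molecules. In the reactant, C5 and C9 are the bridgeheads, each bearing one hydrogen, and the ring oxygen links them directly. Two carbon bridges also link them: one consists of C1 and C8, joined by a double bond, and the other of C7 and C6, also joined by a double bond. C1, C8 and C6 each carry one hydrogen. C7 carries the pyridine ring, attached through the ring carbon next to the ring nitrogen. On the right, ethyne consists of C8 and C1 with their hydrogens, and C8-C1 is now a triple bond. The other product is a furan built from C5, C7, C6, C9 and the oxygen, with hydrogens on C5, C6 and C9 and the pyridine ring on C7. Drawn with alternating bonds, C5-C7 rises to a double bond, C6-C9 rises to a double bond, and C7-C6 drops to a single bond. The energies are electronic, in the gas phase; reaction energies are differences between the separate, relaxed molecules of the two sides; one set of geometries, optimised at B3LYP-D3(BJ)/def2-SVP, serves both levels. This step's reaction energy reads 9.7 kcal/mol at B3LYP/def2-SVP and 15.2 kcal/mol at B3LYP-D3(BJ)/def2-SVP, a shift of +5.5 kcal/mol. Within the class, over 242 counted steps, the median shift is +7.0 kcal/mol, with eight of ten between +5.5 kcal/mol and +10.2 kcal/mol; this step, one of those counted, lies at the lower end of that span. For a further step of this class, add 7.0 kcal/mol to its reaction energy at B3LYP/def2-SVP to estimate the one at B3LYP-D3(BJ)/def2-SVP; the margin is 3.2 kcal/mol, that span's farthest reach from its median; it is the shift's spread that the margin measures: how near either level comes to the true value is another matter. On this step: 9.7 kcal/mol plus 7.0 kcal/mol gives 16.7 kcal/mol; at B3LYP-D3(BJ)/def2-SVP the calculation gives 15.2 kcal/mol; 1.5 kcal/mol apart, inside the margin.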